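`C=[C:7](O)[NH:2][CH:5](N)[NH2:3]`

Four atoms carry every change of this step: C7, N2, C5 and N3, which at the saddle point close into a ring of four. In the reactant `C=[C:7](O)[NH:2][CH:5](N)[NH2:3]`, N2 links the enol carbon C7 to the orthoamide carbon C5, and C5 also bears the amino nitrogen N3. The products are the amidine `[H]/[N:2]=[CH:5]/N` and the amino enol `C=[C:7](O)[NH2:3]`. Reading one side against the other, C7-N3 forms, N2-C7 breaks and C5-N3 breaks, while C5-N2 rises to a double bond. In effect C7 exchanges one nitrogen for the other, and C5 keeps N2 and gives up N3. The hydroxyl group and the methylene end on C7 stay as they are, as does the second amino group on C5.

What remains open is a matter of energy. How high is the barrier of such an exchange within four atoms? How does the energy of the two products compare with that of the reactant? And how far does either number depend on the level at which the energy is evaluated? Before any value is quoted the convention must be fixed: energies are given in electronic energy at B3LYP-D3(BJ)/def2-SVP in the gas phase, unless something else is named, and a barrier is counted from the minimum at the reactant end of the path. The saddle point and the minima on both sides were optimised at that level, and every other level enters as a single point on those structures.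

At the geometry's own level, the calculation gives a barrier of 73.1 kcal/mol in electronic energy above the minimum at the reactant end of the path at B3LYP-D3(BJ)/def2-SVP in the gas phase. The accompanying change between the two ends is a -2.9 kcal/mol reaction energy in electronic energy between the minima at the two ends of the path at B3LYP-D3(BJ)/def2-SVP in the gas phase.

The parent without the correction term comes next, and it yields a barrier of 73.0 kcal/mol in electronic energy above the minimum at the reactant end of the path at B3LYP/def2-SVP//B3LYP-D3(BJ)/def2-SVP in the gas phase. As for the shift, in electronic energy in the gas phase, the change from B3LYP-D3(BJ)/def2-SVP to B3LYP/def2-SVP//B3LYP-D3(BJ)/def2-SVP moves the barrier, counted from the minimum at the reactant end of the path, by 0.2 kcal/mol, which counts as about the same. For the reaction this level has a -4.7 kcal/mol reaction energy in electronic energy between the minima at the two ends of the path at B3LYP/def2-SVP//B3LYP-D3(BJ)/def2-SVP in the gas phase.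

The third level in the series returns a barrier of 72.2 kcal/mol in electronic energy above the minimum at the reactant end of the path at M06-2X/def2-TZVP//B3LYP-D3(BJ)/def2-SVP in the gas phase, along with a -0.7 kcal/mol reaction energy in electronic energy between the minima at the two ends of the path at M06-2X/def2-TZVP//B3LYP-D3(BJ)/def2-SVP in the gas phase. Set against the starting value, in electronic energy in the gas phase, the change from B3LYP-D3(BJ)/def2-SVP to M06-2X/def2-TZVP//B3LYP-D3(BJ)/def2-SVP moves the barrier, counted from the minimum at the reactant end of the path, by 0.9 kcal/mol, which counts as about the same.

The fourth level completes the set with a barrier of 70.3 kcal/mol in electronic energy above the minimum at the reactant end of the path at ωB97M-V/def2-TZVP//B3LYP-D3(BJ)/def2-SVP in the gas phase. Its value for the reaction is a -1.1 kcal/mol reaction energy in electronic energy between the minima at the two ends of the path at ωB97M-V/def2-TZVP//B3LYP-D3(BJ)/def2-SVP in the gas phase. For the barrier, in electronic energy in the gas phase, the change from B3LYP-D3(BJ)/def2-SVP to ωB97M-V/def2-TZVP//B3LYP-D3(BJ)/def2-SVP lowers the barrier, counted from the minimum at the reactant end of the path, by 2.9 kcal/mol.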